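`c1coc([S@@:2]([CH2:4][CH:9]=[CH2:3])=[O:8])c1`

Notes on the allyl step at sulfur. As drawn, S2 carries three things: the furan ring through the carbon next to the ring oxygen, O8 on a double bond, and an allyl group through its methylene carbon C4. C4 is joined to C9, and C9 is double-bonded to the terminal carbon C3. The step as drawn: `c1coc([S@@:2]([CH2:4][CH:9]=[CH2:3])=[O:8])c1>>c1coc([S:2][O:8][CH2:3][CH:9]=[CH2:4])c1`.

The step drawn here, read from left to right, is a [2,3]-sigmatropic rearrangement of an allylic sulfoxide or selenoxide (the Mislow-Evans type).

Comparing the two sides, C3-O8 forms and C4-S2 breaks. C3-C9 drops to a single bond, C9-C4 rises to a double bond, and S2-O8 drops to a single bond. At the transition state the reacting atoms form a ring of five atoms.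

The forecaster reasoned that the step should go easily because both the breaking and the forming bond are rather weak. It reasoned that the carbon-sulfur bond would be long and soft and that the oxygen on sulfur would already carry negative character. The furan ring was expected to withdraw electrons relative to an alkyl group and to lower the barrier against a dialkyl case.

For the end of the path the forecaster judged the sulfoxide to be more stable than the sulfenate ester. It reasoned that the new carbon-oxygen bond would fall short of repaying the lost sulfinyl bond, so the step should run somewhat uphill. The furan ring was expected to shrink that gap by stabilising the product, though the product should still lie above the reactant.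

Now the height of the climb. The level is ωB97M-V/def2-TZVP//B3LYP-D3(BJ)/def2-SVP in the gas phase, the energies are given in electronic energy and a barrier is counted from the reactant at its lowest located minimum, unless something else is named. Bare electronic energy comes first: the calculation finds a barrier of 23.4 kcal/mol in electronic energy above the reactant at its lowest located minimum at ωB97M-V/def2-TZVP//B3LYP-D3(BJ)/def2-SVP in the gas phase. The blind forecast of 22.0 kcal/mol for the barrier in electronic energy above the reactant at its lowest located minimum at ωB97M-V/def2-TZVP//B3LYP-D3(BJ)/def2-SVP in the gas phase turned out 1.4 kcal/mol too low, which counts as a hit.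

Next in line comes a barrier of 22.8 kcal/mol in electronic energy with zero-point energy above the reactant at its lowest located minimum at ωB97M-V/def2-TZVP//B3LYP-D3(BJ)/def2-SVP in the gas phase. Enthalpy brings a barrier of 22.4 kcal/mol in enthalpy above the reactant at its lowest located minimum at ωB97M-V/def2-TZVP//B3LYP-D3(BJ)/def2-SVP in the gas phase. The free energy entry is a barrier of 23.6 kcal/mol in free energy (harmonic, 1 atm) above the reactant at its lowest located minimum at ωB97M-V/def2-TZVP//B3LYP-D3(BJ)/def2-SVP in the gas phase. The Grimme treatment of the low modes gives a barrier of 23.4 kcal/mol in free energy (low modes after Grimme, 1 atm) above the reactant at its lowest located minimum at ωB97M-V/def2-TZVP//B3LYP-D3(BJ)/def2-SVP in the gas phase.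

The standard state of a free energy for dissolved species is the reference concentration at which each species is counted. On the molar reference comes a barrier of 23.6 kcal/mol in free energy (harmonic, 1 M) above the reactant at its lowest located minimum at ωB97M-V/def2-TZVP//B3LYP-D3(BJ)/def2-SVP in the gas phase. The Grimme entry there stands at a barrier of 23.4 kcal/mol in free energy (low modes after Grimme, 1 M) above the reactant at its lowest located minimum at ωB97M-V/def2-TZVP//B3LYP-D3(BJ)/def2-SVP in the gas phase.

Now where the step leads. The step ends with a reaction energy of -3.8 kcal/mol in electronic energy between the reactant and the product, each at its lowest located minimum at ωB97M-V/def2-TZVP//B3LYP-D3(BJ)/def2-SVP in the gas phase. The blind forecast of 4.0 kcal/mol for the reaction energy in electronic energy between the reactant and the product, each at its lowest located minimum at ωB97M-V/def2-TZVP//B3LYP-D3(BJ)/def2-SVP in the gas phase turned out 7.8 kcal/mol too high. The path closes with a reaction energy of -3.8 kcal/mol in electronic energy between the minima at the two ends of the path at ωB97M-V/def2-TZVP//B3LYP-D3(BJ)/def2-SVP in the gas phase. The calculation also has a reaction energy of -13.9 kcal/mol in electronic energy between the minima at the two ends of the path at B3LYP-D3(BJ)/def2-SVP in the gas phase.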